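We begin at the reactant end of the path, with the ketone on the board and every bond as drawn: `CO[C:9]1=[C:6](c2ccco2)[C@H:2]2CC[C@@H:1]1[C:8]2=[O:5]>>CO[C:9]1=[CH:1]CC[CH:2]=[C:6]1c1ccco1.[C-:8]#[O+:5]`. The step drawn here, read from left to right, is a cheletropic loss of carbon monoxide from a cyclic ketone to a diene.

Let us read the left-hand side slowly. C8 carries O5 as a carbonyl group, and C8 is bonded to C1 and to C2, so it forms a one-atom bridge. C1 and C2 are joined in two further ways: through two methylene groups, and through C9 and C6, which share the drawn double bond. C9 bears the methoxy group and C6 bears the furyl group. Now the right-hand side. C8 and O5 have left as carbon monoxide, with nothing else attached to them. Two bonds break, C2-C8 and C1-C8. C9-C1 rises to a double bond, C2-C6 rises to a double bond, C8-O5 rises to a triple bond, and C6-C9 drops to a single bond. The diene on the right is a six-membered ring carrying the methoxy and furyl groups on neighbouring ring atoms. What we want from the calculation is a set of heights and a sequence for the two breaking bonds.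

Two conventions come in here. Here the level is B3LYP-D3(BJ)/def2-SVP in the gas phase, energies are told in electronic energy and a barrier is measured from the minimum at the reactant end of the path, save where something else is named. By bond order is meant the Wiberg bond order in the IAO basis.

We put our eyes on C8 and its two bonds, C2-C8 and C1-C8, in the calculated path: 3% of the way along the stretch of the path in which the bonds change, the electronic energy at B3LYP-D3(BJ)/def2-SVP in the gas phase lies 10.6 kcal/mol above the minimum at the reactant end of the path; C2-C8 measures 1.54 Å (bond order 0.91), C1-C8 measures 1.70 Å (0.81).

Do these two bonds break in one motion, or one after the other? Along the path C2-C8 lags behind C1-C8. At which point of the stretch does each of them stand midway through its change? C1-C8 reaches half of its change at 38% of the stretch of the path in which the bonds change, and C2-C8 reaches half of its change at 56% of that stretch.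

Where on this path does the transition state lie? 53% of that stretch lies before the transition state. How far have the two bonds gone by then? The two breaking bonds have made 58% of their change in bond order at the transition state, on average: by that measure (under 40% early, over 60% late) it is central; where it lies on the way, in per cent of the stretch, is another measure. And which of the two has gone further there? At the transition state, C2-C8 is less advanced than C1-C8. How high does the transition state stand? The computed path carries a 34.2 kcal/mol barrier in electronic energy above the minimum at the reactant end of the path at B3LYP-D3(BJ)/def2-SVP in the gas phase. Beside that stands a 38.0 kcal/mol barrier in electronic energy above the minimum at the reactant end of the path at ωB97M-V/def2-TZVP//B3LYP-D3(BJ)/def2-SVP in the gas phase.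

Then we return to C2-C8 and C1-C8, the two bonds that hold C8 to the ring: 76% of the way along the stretch of the path in which the bonds change, the electronic energy at B3LYP-D3(BJ)/def2-SVP in the gas phase lies 27.2 kcal/mol above the minimum at the reactant end of the path; C2-C8 measures 2.24 Å (bond order 0.19), C1-C8 measures 2.54 Å (0.11).

At 76% of that stretch the path is not yet at its end: the energy there lies 20.2 kcal/mol above the minimum at the product end of the path. The calculation gives a reaction energy of 7.0 kcal/mol in electronic energy between the minima at the two ends of the path at B3LYP-D3(BJ)/def2-SVP in the gas phase.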